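Start with the groups at the reacting atoms, as the reaction is drawn: `O=[C:2]1[O:5][CH2:1][CH:6]=[CH:9][C@H:3]1C(F)(F)F>>O=[C:2]=[O:5].FC(F)(F)/[CH:3]=[CH:9]/[CH:6]=[CH2:1]`. The trifluoromethyl group sits directly on C3, which also carries one hydrogen and is the stereocentre of the starting material. C3 is bonded to the carbonyl carbon C2 on one side and to the alkene carbon C9 on the other. C2 is the carbon of a cyclic ester: it holds the carbonyl oxygen outside the ring and the ring oxygen O5. O5 is bonded in turn to C1, a methylene carbon with two hydrogens, and C1 is attached to the alkene carbon C6. C6 and C9 each carry one hydrogen and nothing else outside the ring. So the reactant `O=[C:2]1[O:5][CH2:1][CH:6]=[CH:9][C@H:3]1C(F)(F)F` is a six-membered ring, running C2, O5, C1, C6, C9, C3, with one carbon-carbon double bond and one ester group in it. The product side holds two molecules: carbon dioxide, `O=C=O`, and the open-chain diene `C=C/C=C/C(F)(F)F`, with the trifluoromethyl group at one end and a methylene end at the other.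

As drawn, from left to right, this step is a retro-hetero-Diels-Alder loss of carbon dioxide from a 3,6-dihydro-2-pyranone to a diene.

Now follow the atoms. Two ring bonds break, C3-C2 and C1-O5, and those two cuts take C2 and O5 out of the ring, with the carbonyl oxygen still on C2. That unit leaves as carbon dioxide: O5-C2 rises to a double bond, which gives C2 its second carbon-oxygen double bond. The four remaining carbons, C1, C6, C9 and C3, make up the chain of the diene. C3-C9 rises to a double bond, and C6-C1 rises to a double bond. C9-C6, the one carbon-carbon double bond of the reactant, drops to a single bond. That makes six bonds changing in this step, all of them links already present in the reactant. No hydrogen moves: C3 keeps its hydrogen, and C1 keeps its two and becomes the methylene end of the diene. The trifluoromethyl group stays on C3, which is now an alkene carbon, and the stereocentre there is gone. The new double bond C3-C9 is drawn trans.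

A bond's progress is the share made of its change in Wiberg bond order from end to end of the path; the energies, electronic, in the gas phase, at B3LYP-D3(BJ)/def2-SVP, count from the minimum at the reactant end of the path. The barrier comes to 40.8 kcal/mol, the reaction energy to -3.1 kcal/mol. The saddle point has C3-C2 at 1.85 Å (bond order 0.54) and C1-O5 at 2.11 Å (bond order 0.31). At the saddle point the two breaking bonds have come 54% of their way on the mean; its class, 409 steps computed alike, has a median of 53%, with eight of ten from 50% to 56%: this step lies inside that span. Of these steps the half with a reaction energy of -0.4 kcal/mol or under has its saddle points at a median of 53%, the other half at 54%: within a point of each other: in this class the two halves do not part; this step is of the half with the lower reaction energies. Beside two other classes computed alike, from the most downhill on, each with its median reaction energy and the median of how far the bonds have come at its saddle points: 233 steps of the kind a 1,3-dipolar cycloaddition of a diazo compound to an alkyne: -44.0 kcal/mol, 27%; 45 steps of the kind a 1,3-dipolar cycloaddition of an azimine to an alkene: -26.9 kcal/mol, 39%; this step's own class, 409 steps: -0.4 kcal/mol, 53%. Over the steps of this step's class the bond in C3-C2's place is the further along at the saddle point in 0 of every 100, the one in C1-O5's place in 100; in 0 the two are level or no call can be made; in this step C1-O5 is the further along. Within 3 points of the median of this step's class: there lie eight of ten or more of its steps, and so much a next step of the class has to allow for.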